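`[BH3-:8][NH3+:9].C[C:7](C)=[N:6]c1ccncc1`

Two methyl groups sit on the imine carbon C7 and a pyridine ring sits on N6, joined through the ring carbon para to the ring nitrogen, in the reaction `[BH3-:8][NH3+:9].C[C:7](C)=[N:6]c1ccncc1>>[BH2:8][NH2:9].C[CH:7](C)[NH:6]c1ccncc1`. As drawn, from left to right, this step is a transfer of two hydrogens from an amine borane to an imine. The amine borane carries three hydrogens on B8 and three on N9, with a formal negative charge on B8 and a formal positive charge on N9. Of these hydrogens, H8 on B8 and H9 on N9 are the two that react. In the imine, C7 and N6 are joined by a double bond, and N6 bears no hydrogen. H9 passes from N9 to N6: H9-N9 breaks and H9-N6 forms. H8 passes from B8 to C7: B8-H8 breaks and H8-C7 forms. C7-N6 drops to a single bond. In the amine product, C7 bears two methyl groups, the former H8 and N6, while N6 bears the former H9, C7 and the pyridine ring. The other product is the neutral aminoborane, with two hydrogens on B8 and two on N9 and no formal charges. The structures are the gas-phase ones throughout, and a solvent model is laid on them in single-point calculations; as its zero a barrier has the separated molecules; the barriers told here are electronic energies, all at B3LYP-D3(BJ)/def2-SVP. For this step the calculation gives a barrier of 6.1 kcal/mol in the gas phase and of 11.4 kcal/mol in a conductor-like polarizable continuum model of toluene; the shift with the change of medium is +5.3 kcal/mol. In the class as counted, 117 steps, eight of ten shifts lie from +3.7 kcal/mol to +6.1 kcal/mol, around a median of +5.2 kcal/mol; this step is one of the counted; it lies within that span. Turning to a further step of this class, the barrier in the conductor-like model of toluene is estimated as the one in the gas phase plus 5.2 kcal/mol, in most cases within 1.5 kcal/mol, the span's greatest distance from the median; what the margin covers is the shift's spread among the counted steps, not a model's error. On the present step 6.1 kcal/mol plus 5.2 kcal/mol comes out at 11.3 kcal/mol; in the conductor-like model of toluene the calculation finds 11.4 kcal/mol, so that 0.1 kcal/mol lies between the two, inside the margin; with nothing added the gap would be 5.3 kcal/mol.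

How often such an estimate holds was counted on some computed cases of the class; for further cases it may hold less often.

With the geometries unchanged, a better level, ωB97M-V/def2-TZVP, gives this step a gas-phase barrier of 14.5 kcal/mol.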